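The bonds to be broken and made stand labelled in the reaction `CS[C:9]1=[C:4](C)[C@H:11]2[C:3](=O)[O:7][C@@H:8]1[CH:6]=[CH:5]2>>O=[C:3]=[O:7].CS[c:9]1[cH:8][cH:6][cH:5][cH:11][c:4]1C`. The reactant is a lactone in which the carbons C11 and C8 each bear one hydrogen and are joined by three links of two atoms each: the carbonyl carbon C3 with the ring oxygen O7, the alkene carbons C4 and C9, and the alkene carbons C5 and C6. C3 is bonded to C11, and O7 is bonded to C8. On the C4-C9 double bond, C4 carries a methyl group and is bonded to C11, while C9 carries a methylsulfanyl group and is bonded to C8. The C5-C6 double bond has a hydrogen on each of its carbons, with C5 bonded to C11 and C6 bonded to C8. Two bonds break, C11-C3 and C8-O7, and no bond forms between atoms that were apart. C3 and O7 leave as carbon dioxide, in which O7-C3 rises to a double bond. The other product has a new six-membered benzene ring of C11, C4, C9, C8, C6 and C5, in which C11 and C8 each bear one hydrogen as their sole outside atom.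

A card (the numbers of one class's reactions, counted together) of this reaction's class rests on 47 reactions that we have computed ourselves; each is, as drawn, a retro-Diels-Alder loss of carbon dioxide from the bicyclic adduct of a 2-pyrone and an alkyne; these reactions all start from the adduct of 2-pyrone, or a 2-pyrone with one group at position 3, 4, 5 or 6, and a disubstituted alkyne; their size: 11 to 15 non-hydrogen atoms in all. Energies are electronic energies at ωB97M-V/def2-TZVP//B3LYP-D3(BJ)/def2-SVP in the gas phase; a barrier counts from the minimum at the reactant end of the path. From 16.9 kcal/mol to 21.3 kcal/mol run the middle eight tenths of the card's barriers; the median of all is 19.2 kcal/mol. Estimating each member by the median of all the others gives a mean absolute error of 1.9 kcal/mol, and 68% of the members come out within two kcal/mol. This reaction's own estimate, made without it, is 19.2 kcal/mol. 19.5 kcal/mol is the barrier from this reaction's own calculation. This reaction's barrier falls inside the span of eight of ten of the card's barriers. At 0.3 kcal/mol too low, the estimate's miss is smaller than the card's mean error of 1.9 kcal/mol. At the saddle point, for C11-C3 the card's middle eight tenths run from 1.67 Å to 1.81 Å, the card's estimate is 1.73 Å, the calculated length 1.74 Å; for C8-O7 the card's middle eight tenths run from 1.88 Å to 1.96 Å, the card's estimate is 1.93 Å, the calculated length 1.94 Å.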